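You asked: when these two molecules meet, in which two ways can they join, and how high is the barrier on each?

Let us begin with the drawings, before any energy. One partner is `Br[C:8]([CH:7]=[CH2:4])=[CH2:2]`. Its four-carbon chain runs C2, C8, C7, C4, with a double bond at each end of the chain. The bromine sits on C8, an inner carbon. C2 is a bare methylene end bonded directly to that carbon. C4 is the other methylene end, and it is bonded to C7, which carries a hydrogen. The other partner is `N#C[C:1](C#N)=[CH2:9]`. Here C1 bears both cyano groups and C9 is a bare methylene end. Each molecule has two different ends to offer, and that is the whole fork.

Both paths close a six-membered ring of carbons. On the para path, drawn as `Br[C:8]([CH:7]=[CH2:4])=[CH2:2].N#C[C:1](C#N)=[CH2:9]>>N#C[C:1]1(C#N)[CH2:4][CH:7]=[C:8](Br)[CH2:2][CH2:9]1`, C4-C1 forms and C2-C9 forms. On the meta path, drawn as `Br[C:8]([CH:7]=[CH2:4])=[CH2:2].N#C[C:1](C#N)=[CH2:9]>>N#C[C:1]1(C#N)[CH2:2][C:8](Br)=[CH:7][CH2:4][CH2:9]1`, C4-C9 forms and C2-C1 forms. The names come from the ring as drawn: in the para product C8 and C1 stand opposite each other, and in the meta product C2 lies between them. The drawn change in the old bonds is shared by both paths: C7-C8 rises to a double bond, while C4-C7 and C8-C2 drop to a single bond. The bond between C1 and C9 drops to a single bond as well.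

Before any calculation, the forecaster reasoned from the structures alone. The forecaster reasoned that bromine on C8 would act as a weak donor and push electron density toward C2. The forecaster thought that C2 would then be the more nucleophilic end of the diene. The forecaster reasoned that C9 would carry the larger coefficient in the accepting orbital. The forecaster argued that the best match would pair C2 with C9, and that this pairing would be the para path. The meta path would bring C1 and its cyano groups up to C2, and the forecaster expected repulsion with the bromine there. The forecaster expected that the para path would have the lower barrier. The forecaster judged that bromine would be a modest director, and it expected that the split would stay small.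

Here the level is ωB97M-V/def2-TZVP//B3LYP-D3(BJ)/def2-SVP in the gas phase, energies are told in electronic energy and a barrier is measured from the separated molecules, save where something else is named. The barriers first: the blind forecast that the para path would have the lower barrier holds: the barrier in electronic energy above the separated molecules at ωB97M-V/def2-TZVP//B3LYP-D3(BJ)/def2-SVP in the gas phase on the meta path, 16.0 kcal/mol, is higher than that on the para path, 13.9 kcal/mol. The blind forecast of 1.5 kcal/mol for the gap by which the para path would lie below the other, both barriers taken in electronic energy above the separated molecules at ωB97M-V/def2-TZVP//B3LYP-D3(BJ)/def2-SVP in the gas phase, came out 0.6 kcal/mol too small, which counts as a hit.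

Now follow each path to its transition state, where the reacting atoms form a ring of six atoms on both paths. Bond orders are Wiberg bond orders in the IAO basis, at B3LYP-D3(BJ)/def2-SVP. Take the para path and ask how far each new bond has come. C2-C9 stands at 49% of its change in bond order at the para transition state, and C4-C1 stands at 15% of its change in bond order. At the para transition state, C4-C1 is less advanced than C2-C9. Turn then to the meta path, where C1 and C9 have exchanged their partners. C4-C9 stands at 49% of its change in bond order at the meta transition state, and C2-C1 stands at 21% of its change in bond order. At the meta transition state, C4-C9 is further along than C2-C1.

Now set the two paths side by side. The para path is favoured over the meta path, of the paths computed: the barrier in electronic energy above the separated molecules at ωB97M-V/def2-TZVP//B3LYP-D3(BJ)/def2-SVP in the gas phase of the para path lies 2.1 kcal/mol below that of the meta path.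

What do the two transition states look like against each other? As to their place on the path, the transition state is early in both paths. Next comes the average progress of the new bonds: the mean share of their change in bond order that the two forming bonds have made at the meta transition state, 35%, and that at the para transition state, 32%, are about the same. How evenly do the two new bonds share that progress? In the calculation, the synchronicity at the meta transition state, 0.60, is larger than that at the para transition state, 0.47.

The two products remain to be compared. The reaction energy in electronic energy between the separate, relaxed molecules of the two sides at ωB97M-V/def2-TZVP//B3LYP-D3(BJ)/def2-SVP in the gas phase on the meta path, -47.6 kcal/mol, and that on the para path, -48.0 kcal/mol, are about the same. A second pair of barriers completes the comparison: the barrier in electronic energy above the separated molecules at B3LYP-D3(BJ)/def2-SVP in the gas phase on the meta path, 9.0 kcal/mol, is higher than that on the para path, 6.4 kcal/mol.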